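`[CH2:5]=[N+:9]=[N-:2].C/[CH:1]=[CH:6]/C>>C[C@H:1]1[CH2:5][N:9]=[N:2][C@@H:6]1C`

`[CH2:5]=[N+:9]=[N-:2].C/[CH:1]=[CH:6]/CO>>C[C@@H:1]1[CH2:5][N:9]=[N:2][C@H:6]1CO`

Each of the two reactions drawn here, read from left to right, is a 1,3-dipolar cycloaddition of a diazo compound to an alkene.

Diazomethane is common to the methyl member and the hydroxymethyl member, a chain of three atoms running from the methylene carbon C5 through the central nitrogen N9 to the terminal nitrogen N2. Also common is the reacting part of the alkene partner, the trans double bond C1-C6 with a methyl group on C1. In both members two bonds form, C5-C1 and N2-C6, and no bond breaks. C5-N9 drops to a single bond, and C1-C6 drops to a single bond. The one group that is changed sits directly on C6, an atom that takes up a new bond: a methyl group in the methyl member, a hydroxymethyl group in the hydroxymethyl member. Each product is a pyrazoline, a five-membered ring of C1, C5, N9, N2 and C6, with N9 and N2 joined by a double bond, a methyl group on C1 and the varied group on C6.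

A barrier means, for both members, the height above the separated molecules; both kinds of energy are computed on one set of geometries, optimised at B3LYP-D3(BJ)/def2-SVP, with the harmonic frequencies from there; two barriers that lie 1.0 kcal/mol or less apart count as too close to call; the level and the medium stay the same throughout: B3LYP-D3(BJ)/def2-SVP, in the gas phase; to get the zero-point-corrected energy, the harmonic vibrations' zero-point energy is added to the electronic energy.

For the methyl member the barrier in electronic energy is 15.4 kcal/mol, for the hydroxymethyl member it is 13.2 kcal/mol: the hydroxymethyl member has the lower barrier, by 2.2 kcal/mol.

The methyl member comes to a barrier of 17.3 kcal/mol in the zero-point-corrected energy, the hydroxymethyl member to one of 15.2 kcal/mol; the hydroxymethyl member's is the lower by 2.1 kcal/mol.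

With the change of the kind of energy the methyl member's barrier moves by +1.9 kcal/mol and the hydroxymethyl member's by +2.0 kcal/mol; the hydroxymethyl member's barrier less the methyl member's makes a gap of -2.2 kcal/mol before the change and of -2.1 kcal/mol after, a move of 0.1 kcal/mol.

With 124 pairs of 143 reactions of this class counted, 1.9 kcal/mol is the median size of a barrier's move and 0.2 kcal/mol that of a gap's; eight of ten gaps move by 0.3 kcal/mol or less; counted over the 103 pairs whose gap is called in electronic energy: the same order in the zero-point-corrected energy in 103, the other order in none, too close to call in none; this pair is one of those counted.

When a further pair of the class is taken up, the gap in the zero-point-corrected energy is usually found within 0.3 kcal/mol of the gap in electronic energy; against a gap's 0.2 kcal/mol, a barrier's own median move is 1.9 kcal/mol: twice as much or more; the 0.3 kcal/mol comes from the spread of the gaps' moves and says nothing of the error of the harmonic treatment.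

Here the gap moves by 0.1 kcal/mol, which is within the allowance of 0.3 kcal/mol; the hydroxymethyl member has the lower barrier in electronic energy and in the zero-point-corrected energy alike: the order holds.

How often such an estimate holds was counted on some computed cases of the class; for further cases it may hold less often.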